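`CC[C:4]#[N+:5][O-:1].C[C:6]1=[CH:8]C1>>CC[C:4]1=[N:5][O:1][C@@:6]2(C)C[C@@H:8]12`

`FC(F)(F)[C:4]#[N+:5][O-:1].C[C:6]1=[CH:8]C1>>C[C@:6]12C[C@H:8]1[C:4](C(F)(F)F)=[N:5][O:1]2`

As drawn, from left to right, either reaction is a 1,3-dipolar cycloaddition of a nitrile oxide to an alkene.

The ethyl member and the trifluoromethyl member share one alkene partner, methylcyclopropene, and one reacting unit in the nitrile oxide. The alkene is a three-membered carbon ring in which C6 and C8 are joined by the double bond; C6 carries a methyl group, C8 carries a hydrogen, and the third ring atom is a methylene carbon bonded to both. The reacting unit of the nitrile oxide is the chain C4, N5, O1, with C4 triply bonded to N5, a formal positive charge on N5 and a formal negative charge on O1. Two bonds form, C4-C8 and O1-C6, and no bond breaks. C8-C6 drops to a single bond, and C4-N5 is drawn double in the product. The one group that is changed is the substituent on C4: an ethyl group in the ethyl member, a trifluoromethyl group in the trifluoromethyl member. It sits directly on C4, a reacting atom and one end of the new bond C4-C8. Each product is a neutral bicycle: a five-membered ring of C4, N5, O1, C6 and C8, fused along C6-C8 to the three-membered ring, which keeps its methylene carbon.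

The numbers compared are electronic energies in the gas phase; two barriers that lie 1.0 kcal/mol or less apart count as too close to call; one set of geometries, from B3LYP-D3(BJ)/def2-SVP, serves both levels; both members' barriers are counted from the separated molecules. At B3LYP/def2-SVP, the ethyl member has a barrier of 12.4 kcal/mol and the trifluoromethyl member one of 9.4 kcal/mol; the trifluoromethyl member's is the lower by 3.0 kcal/mol. At B3LYP-D3(BJ)/def2-SVP the calculation gives 6.0 kcal/mol for the ethyl member and 3.8 kcal/mol for the trifluoromethyl member, a gap of 2.2 kcal/mol with the trifluoromethyl member as the lower. With the change of level the ethyl member's barrier moves by -6.4 kcal/mol and the trifluoromethyl member's by -5.6 kcal/mol; the trifluoromethyl member's barrier less the ethyl member's makes a gap of -3.0 kcal/mol before the change and of -2.2 kcal/mol after, a move of 0.8 kcal/mol. For the 781 pairs counted in this class, which 884 reactions make up, 7.6 kcal/mol is the median size of a barrier's move and 0.5 kcal/mol that of a gap's; eight of ten gaps move by 1.2 kcal/mol or less; 420 of the pairs have a gap that is called at B3LYP/def2-SVP: at B3LYP-D3(BJ)/def2-SVP the order is kept in 353 of these, turned round in 8 and too close to call in 59; this pair is among those counted. Where a further pair of the class comes in, the gap at B3LYP/def2-SVP stands for the gap at B3LYP-D3(BJ)/def2-SVP, give or take 1.2 kcal/mol in eight cases of ten; a single barrier is another matter: its median move, 7.6 kcal/mol, is at least twice the gap's, 0.5 kcal/mol; these numbers are on the change of level alone, not on how true either level is. This pair's gap moves by 0.8 kcal/mol, within the allowance of 1.2 kcal/mol; the pair's order holds: the trifluoromethyl member has the lower barrier at B3LYP/def2-SVP and at B3LYP-D3(BJ)/def2-SVP.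

How often such an estimate holds was counted on some computed cases of the class; for further cases it may hold less often.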